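Start with the drawing, and with what sits on the reacting atoms: `C=[C:9](N[C:1](N)=[C:4](C)C)[NH2:6]>>C=[C:9]1N[C:1]1(N)[C:4](C)(C)[NH2:6]`. A carbon-carbon bond forms, a carbon-nitrogen bond forms, a carbon-nitrogen bond breaks and a carbon-carbon double bond becomes a single bond: this step and the other members of its class, steps that start from one molecule, taken from two public data sets and computed anew, share this pattern of bonds. Of a structure only the changing bonds, and which of them have an atom in common, decide on membership; 10 non-hydrogen atoms is the largest member's size.

What do you see in the reactant? It is an open chain in which one nitrogen, bearing a single hydrogen, links C1 to C9. Each of these two carbons carries a double bond. C9 holds a methylene end through its double bond and also carries the amino nitrogen N6. C1 carries an amino group of its own, and its double bond runs to C4, which bears two methyl groups.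

Which bonds have to change? C1-C9 forms, and C4-N6 forms. C9-N6 breaks, and C1-C4 drops to a single bond. At the saddle point the reacting atoms C1, C4, N6 and C9 form a ring of four atoms.

And what is new in the product? It has a three-membered ring, made up of C1, C9 and the linking nitrogen. C9 stands in that ring with its methylene end, C1 bears its amino group and C4, and C4 bears N6 beside the two methyl groups.

In this class one molecule passes through the saddle point; its barriers here are measured from the minimum at the reactant end of the path, at B3LYP-D3(BJ)/def2-SVP, gas phase, on that level's own geometries and harmonic frequencies. Vibrations keep half a quantum each even at absolute zero: the zero-point energy; its change on the way to the saddle point goes into the barrier. A correction of -1.9 kcal/mol leads from this step's barrier of 89.6 kcal/mol in electronic energy to 87.7 kcal/mol with zero-point energy. 180 of this class's steps give a median correction of -2.0 kcal/mol; their middle four fifths span -3.8 kcal/mol to -1.2 kcal/mol; the step told here lies inside that range. An estimate for a further step of the class: its electronic barrier with 2.0 kcal/mol taken off, give or take 1.8 kcal/mol; at least four counted steps in five bear that out. The rule's answer for this step is 87.6 kcal/mol, the calculated barrier 87.7 kcal/mol; they part by 0.1 kcal/mol: inside the margin.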